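`C1C[CH:4]1[OH:1]`

Which bonds have to be made and broken between H1, H4, C4 and O1 in `C1C[CH:4]1[OH:1]>>[H][H].C1C[C:4]1=[O:1]`? The bonds that change in this step: a hydrogen-hydrogen bond forms, a carbon-hydrogen bond breaks, a hydrogen-oxygen bond breaks and a carbon-oxygen single bond becomes a double bond; the members of its class, steps that start from one molecule, drawn from two public data sets and recomputed here, share this pattern. The class takes in which changing bonds share an atom and leaves out all else in a structure; in size the members go up to 9 non-hydrogen atoms.

Now read the reactant with me. What is it? You have a single neutral molecule, cyclopropanol: a ring of three carbon atoms carrying a hydroxyl group. Which atom carries that group? It is C4, and C4 bears O1, H4 and its two ring neighbours, both methylene carbons without labels. O1 is bonded to C4 and H1. Where do the two reacting hydrogens stand, then? H1 stands on oxygen and H4 on carbon, and you can trace a path from one to the other along three bonds: H1 to O1, O1 to C4, C4 to H4. Does a partner take part? No: both hydrogens come from this one molecule. O1-H1 breaks, C4-H4 breaks, and H1-H4 forms. O1-C4 rises to a double bond. At the saddle point the reacting atoms O1, H1, H4 and C4 form a ring of four atoms. And what is new in the products? You get a free molecule of dihydrogen, made of H1 and H4, and a ketone, cyclopropanone, in which C4 now bears O1 by a double bond beside its two ring neighbours, and O1 bears C4 alone.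

Counted from the minimum at the reactant end of the path: electronic energies, gas phase, geometries from B3LYP-D3(BJ)/def2-SVP throughout. 94.7 kcal/mol at B3LYP-D3(BJ)/def2-SVP, 97.4 kcal/mol at ωB97M-V/def2-TZVP: this step's barrier moves by +2.7 kcal/mol between the two. The 106 steps of its class computed alike show +2.6 kcal/mol in the median for that change, eight of ten between +1.9 kcal/mol and +5.4 kcal/mol: this step lies inside that span. Here the allowance outweighs the class's median move, +2.6 kcal/mol; the barrier at ωB97M-V/def2-TZVP of a next step computed alike is estimated by its barrier at B3LYP-D3(BJ)/def2-SVP with the class's median added, give or take 2.8 kcal/mol: eight of ten or more of the counted steps lay inside. 2.7 kcal/mol is this step's miss with nothing added, 0.1 kcal/mol its miss with the median added (94.7 kcal/mol gives 97.3 kcal/mol, against 97.4 kcal/mol at ωB97M-V/def2-TZVP); the second is within the allowance. This step belongs to the 106 steps counted.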